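On seeing the structures, the forecaster thought of a direct addition of a carbon-hydrogen bond across one carbon-oxygen double bond of the small partner. The drawn reaction is `[H]/N=[CH:9]\OC(N)=O.O=[C:2]=[O:6]>>[H]/N=[C:9](\OC(N)=O)[C:2](=O)[OH:6]`. In it C2-C9 forms, O6-H9 forms and C9-H9 breaks. Nothing else is present in the drawing besides the two molecules, and the atoms C9, H9, O6 and C2 are the ones that have to meet.

How costly would that be? The forecaster reasoned that the hydrogen would have to cross directly from carbon to oxygen, with no catalyst and no relay to carry it. It reasoned that a hydrogen on carbon should be expensive to move, since the forecaster judged that bond to be strong and unpolarised. The forecaster argued that the triatomic partner would have to bend and give up its cumulated stabilisation. The imine carbon was thought to be a reluctant attacker, and the forecaster assumed that the carbamate group beyond the oxygen would stay a spectator. The forecaster concluded that the barrier should be that of an uncatalysed insertion into an unactivated carbon-hydrogen bond.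

What would the saddle point look like? The forecaster pictured the two carbon atoms drawn inside a contact distance yet beyond a single bond, and it expected the hydrogen to sit roughly midway between its old and its new neighbour. The forecaster judged that the acid product would not be markedly more stable than the starting molecules, so it expected a transition state midway along the path.

Now to the calculation, beginning with names: partner A is `[H]/N=[CH:9]\OC(N)=O`, which bears H9 and C9, and partner B is `O=[C:2]=[O:6]`, which bears C2 and O6. At the saddle point the reacting atoms form a ring of four atoms, and the path has a single stage.

How close have the two carbon atoms come? The optimised saddle point has a C2-C9 distance of 2.02 Å at the transition state. The forecast of 2.05 Å for C2-C9 came out 0.03 Å too long, which counts as a hit. For reference, the finished bond shows a C2-C9 distance of 1.53 Å at the product end of the path.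

Where is the hydrogen? On the side of the oxygen, the computed structure shows an O6-H9 distance of 1.23 Å at the transition state. Concerning this contact, the forecast of 1.35 Å for O6-H9 came out 0.12 Å too long, which counts as a hit. On the side of the carbon that it leaves, the same structure has a C9-H9 distance of 1.47 Å.

How far have the bonds changed? Here by bond order is meant the Wiberg bond order in the IAO basis, by charge the IAO charge. In these terms C2-C9 has covered 36% of the way to its product bond order at the transition state, and O6-H9 has covered 47% of the way to its product bond order. For the bond that is given up, C9-H9 has covered 64% of the way to its product bond order. Over all of them, the three forming and breaking bonds have made 49% of their change in bond order on average. As to the place of the saddle point on the path, the blind forecast that the transition state would be central holds: the saddle point is central.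

What does it cost to shape each molecule for this ring? For the energies, barriers are counted from the complex of the two partners; unless something else is named they are given in electronic energy, in the gas phase, at B3LYP-D3(BJ)/def2-SVP. Bending and stretching are paid separately by each molecule, and the electronic distortion energy of partner A at B3LYP-D3(BJ)/def2-SVP in the gas phase, 39.2 kcal/mol, is larger than that of partner B, 21.2 kcal/mol. Between the two shaped molecules the calculation finds an electronic interaction energy of 15.4 kcal/mol between the two distorted partners at the transition state at B3LYP-D3(BJ)/def2-SVP in the gas phase.

How high is the climb? With the larger basis, one functional yields an 83.3 kcal/mol barrier in electronic energy above the complex of the two partners at M06-2X/def2-TZVP//B3LYP-D3(BJ)/def2-SVP in the gas phase. The other yields an 82.5 kcal/mol barrier in electronic energy above the complex of the two partners at ωB97M-V/def2-TZVP//B3LYP-D3(BJ)/def2-SVP in the gas phase. At the level of the geometry itself the result is an 80.5 kcal/mol barrier in electronic energy above the complex of the two partners at B3LYP-D3(BJ)/def2-SVP in the gas phase. The blind forecast of 60.0 kcal/mol for the barrier in electronic energy above the complex of the two partners at B3LYP-D3(BJ)/def2-SVP in the gas phase came out 20.5 kcal/mol too low.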